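`O[C@H:6]1C[O:9][C:2]1=[O:1]`

Between reactant and product, C6-O9 forms, while C6-C2 breaks and O9-C2 breaks. The reaction as drawn for the hydroxy member is `O[C@H:6]1C[O:9][C:2]1=[O:1]>>[O+:1]#[C-:2].O[C@H:6]1C[O:9]1`. A four-membered ring gives up C2 and its carbonyl oxygen O1, and what remains is a three-membered ring.

What is changed between the two reactions? The hydroxy member is `[O:1]=[C:2]1[O:9]C[C@@H:6]1O`, the amino member is `N[C@H:6]1C[O:9][C:2]1=[O:1]`. The varied group stands on C6, an atom that gives up one bond and receives another. The rest of the skeleton is the same.

What does this one change do to the barrier? On the conventions, energies are given in electronic energy at ωB97X-D3/def2-TZVP in the gas phase, unless something else is named, and a barrier is counted from the reactant as the data set optimised it. The energies at ωB97X-D3/def2-TZVP are those of the data set of Grambow, Pattanaik and Green; the set checked for each saddle point that the motion of the imaginary mode fits the bonds that change and reports no path followed down from any of them; bond orders, charges and any energy named at B3LYP-D3(BJ)/def2-SVP are ours, on the data set's geometries. The calculation finds that from the amino member to the hydroxy member the barrier in electronic energy at ωB97X-D3/def2-TZVP in the gas phase (above the reactant as the data set optimised it) goes up by 13.6 kcal/mol, from 62.4 kcal/mol to 76.0 kcal/mol.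

Where does the saddle point stand between the two sides? For what follows, the bond orders are of Wiberg's kind, in the IAO basis and the charges are IAO charges, at B3LYP-D3(BJ)/def2-SVP on the data set's geometries. On its position, the transition state is late in both members.

The group stands on C6. How far have the two changing bonds at this atom come in each member? For the amino case, at the transition state of the amino member, C6-C2 is further along than C6-O9. With the other group in place, at the transition state of the hydroxy member, C6-C2 is further along than C6-O9.

What of the remaining breaking bond, set against the forming one? Computed for one member, at the transition state of the amino member, O9-C2 is further along than C6-O9, and for the other, at the transition state of the hydroxy member, O9-C2 is further along than C6-O9.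

How evenly do the bonds change? Here the synchronicity at the transition state of the hydroxy member, 0.71, is larger than that at the transition state of the amino member, 0.65.

What charge sits on the atom that bears the group? In the calculation, the charge on C6 at the transition state of the hydroxy member, 0.25 e, is more positive than that at the transition state of the amino member, 0.14 e.

And on the oxygen that closes the three-membered ring? There the charge on O9 at the transition state of the hydroxy member, -0.61 e, is more positive than that at the transition state of the amino member, -0.65 e.

Is anything alike in the two saddle points? By the same analysis, the two members are about the same in the mean share of their change in bond order that the three forming and breaking bonds have made and the charge on C2, all at the transition state.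

What does each step come to in energy between its two sides? As for that, the reaction energy in electronic energy at ωB97X-D3/def2-TZVP in the gas phase (between the two sides as the data set optimised them) for the amino member, 25.1 kcal/mol, is higher than that for the hydroxy member, 22.5 kcal/mol.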